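I start from the drawing and nothing else: `COc1cccc([C:6]#[N+:3][O-:2])c1.[CH:1]#[CH:8]>>COc1cccc(-[c:6]2[n:3][o:2][cH:8][cH:1]2)c1`. At first sight the forecaster thought that the two ends of the nitrile oxide would add across the two carbons of the triple bond.

As drawn, from left to right, this step is a 1,3-dipolar cycloaddition of a nitrile oxide to an alkyne. Partner A is `COc1cccc([C:6]#[N+:3][O-:2])c1`, which bears O2, N3 and C6, and partner B is `[CH:1]#[CH:8]`, which bears C1 and C8.

I read the atoms one at a time. C6 carries the methoxyphenyl ring. C6 is bonded to N3, and N3 is bonded to O2. C1 and C8 share the triple bond. Two bonds form, C6-C1 and O2-C8. A ring of five atoms closes. That settles the drawing, and I move on to what the forecaster made of it.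

The forecaster reasoned that the step would run strongly downhill. It concluded that the transition state should come well before the midpoint of the path, with both new bonds still long. I take the two bonds next. The forecaster argued that C6 was the more active end of the dipole. It reasoned that O2 would be less willing to share density at an early stage. It expected C6-C1 to be the shorter of the two new bonds, and it expected O2-C8 to stay longer.

The height of the barrier was the last question. The forecaster reasoned that the aryl group on C6 would nudge the barrier up a little. It judged the methoxy group too remote to matter much. Partner B was thought to be an unactivated partner, which the forecaster mistakenly took to mean that the barrier should stay low, though a lack of activation tends to raise a barrier. That is the whole forecast, and I now open the calculation.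

I begin at the saddle point. The optimised structure has C6-C1 at 2.21 Å at the transition state. The forecast of 2.20 Å for C6-C1 came out 0.01 Å too short, which counts as a hit. On the oxygen side, the calculation places O2-C8 at 2.34 Å. The forecast of 2.35 Å for O2-C8 came out 0.01 Å too long, which counts as a hit. At the end of the road these bonds stand as C6-C1 at 1.44 Å at the product end of the path and O2-C8 at 1.34 Å.

Lengths are done, and I turn to the electrons. The charges are IAO charges and the bond orders are of Wiberg's kind, in the IAO basis, at B3LYP-D3(BJ)/def2-SVP. The new bonds carry a bond order of 0.27 for C6-C1 at the transition state and a bond order of 0.20 for O2-C8. The bonds already present in the partners show a bond order of 1.43 for N3-O2, a bond order of 2.08 for C6-N3 and a bond order of 2.69 for C1-C8. How far along is the step? C6-C1 stands at 22% of its change in bond order, and O2-C8 stands at 17% of its change in bond order. On average the two forming bonds stand at 19% of their change in bond order. The blind forecast that the transition state would be early holds: the saddle point is early.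

Now the atoms at one of the new bonds. On partner A, I set -0.37 e on O2 at the reactant end of the path beside -0.30 e on O2 at the transition state. On partner B, I set -0.19 e on C8 at the reactant end of the path beside -0.16 e on C8 at the transition state.

Energies remain. Unless the sentence names something else, read every energy as electronic energy at M06-2X/def2-TZVP on geometries from B3LYP-D3(BJ)/def2-SVP in the gas phase and every barrier as measured from the separated molecules. I begin with the orbitals of the separate partners. Partner A has the HOMO of partner A at -6.3 eV at B3LYP-D3(BJ)/def2-SVP and the LUMO of partner A at -1.5 eV at B3LYP-D3(BJ)/def2-SVP. Partner B has the HOMO of partner B at -8.0 eV at B3LYP-D3(BJ)/def2-SVP and the LUMO of partner B at 1.0 eV at B3LYP-D3(BJ)/def2-SVP. The gap from the HOMO of partner A to the LUMO of partner B at B3LYP-D3(BJ)/def2-SVP, 7.3 eV, is larger than the gap from the HOMO of partner B to the LUMO of partner A at B3LYP-D3(BJ)/def2-SVP, 6.5 eV.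

What does the whole step give? The calculation arrives at a -81.3 kcal/mol reaction energy at M06-2X/def2-TZVP//B3LYP-D3(BJ)/def2-SVP in the gas phase, in electronic energy, between the separate, relaxed molecules of the two sides.

What does the saddle point cost? The electronic distortion energy of partner A at B3LYP-D3(BJ)/def2-SVP in the gas phase, 16.8 kcal/mol, is larger than that of partner B, 4.6 kcal/mol. Against that distortion stands an electronic interaction energy of -11.1 kcal/mol between the two distorted partners at the transition state at B3LYP-D3(BJ)/def2-SVP in the gas phase.

Last comes the barrier itself. One figure is a barrier of 10.2 kcal/mol at B3LYP-D3(BJ)/def2-SVP in the gas phase, in electronic energy, above the separated molecules. The figure I commit to is a barrier of 17.2 kcal/mol at M06-2X/def2-TZVP//B3LYP-D3(BJ)/def2-SVP in the gas phase, in electronic energy, above the separated molecules. The blind forecast of 12.5 kcal/mol for the barrier in electronic energy above the separated molecules at M06-2X/def2-TZVP//B3LYP-D3(BJ)/def2-SVP in the gas phase came out 4.7 kcal/mol too low.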